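We begin where the forecaster began, with the drawing alone and no calculation in sight. We write it on the board: `CC(C)(C)[N+:3](=[CH2:9])[O-:1].CC[C:4]#[CH:5]>>CC[C:4]1=[CH:5][CH2:9][N:3](C(C)(C)C)[O:1]1`. The forecaster pictured O1, N3 and C9 as one delocalized three-atom array adding across the triple bond between C4 and C5.

The step drawn here, read from left to right, is a 1,3-dipolar cycloaddition of a nitrone to an alkyne. Partner A is `[CH2:9]=[N+:3]([O-:1])C(C)(C)C`, which bears O1, N3 and C9, and partner B is `[CH:5]#[C:4]CC`, which bears C4 and C5.

Let us read the drawing slowly, since it is all the forecaster had to work from. O1 is joined to N3, N3 carries the tert-butyl group, and C9 is a methylene end on N3. C5 is the terminal alkyne carbon, and C4 carries the ethyl group. C9-C5 and O1-C4 are the two bonds that form, C9-N3 drops to a single bond, C5-C4 drops from a triple to a double bond, and the product is a five-membered ring of O1, N3, C9, C5 and C4.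

Now we follow the forecaster's line of thought. The forecaster reasoned that the unsubstituted C9 would reach most easily toward the terminal carbon C5. The forecaster reasoned that the ethyl group would steer C4 toward pairing with O1. The forecaster expected the carbon-carbon bond to be the more advanced of the two at the transition state, with the carbon-oxygen bond clearly longer. It reasoned that oxygen would bond more weakly to the substituted alkyne carbon at that stage.

On the height of the step, the forecaster argued that the linear alkyne would have to bend its substituents, and that no activating group would help it. That cost should show in the barrier. The forecaster judged that the ring would still be open at the saddle point, and that the transition state would sit at a central position along the path.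

Let us turn to the calculation. Here the level is ωB97M-V/def2-TZVP//B3LYP-D3(BJ)/def2-SVP in the gas phase, energies are told in free energy (harmonic, 1 atm) and a barrier is measured from the complex of the two partners, save where something else is named.

We start with the height of the step. For this step the calculation gives a 20.8 kcal/mol barrier at ωB97M-V/def2-TZVP//B3LYP-D3(BJ)/def2-SVP in the gas phase, in free energy (harmonic, 1 atm), above the complex of the two partners. The blind forecast of 24.0 kcal/mol for the barrier in free energy (harmonic, 1 atm) above the complex of the two partners at ωB97M-V/def2-TZVP//B3LYP-D3(BJ)/def2-SVP in the gas phase lies 3.2 kcal/mol over the calculated value.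

Going on to the ring, we have a reaction energy of -39.9 kcal/mol at ωB97M-V/def2-TZVP//B3LYP-D3(BJ)/def2-SVP in the gas phase, in free energy (harmonic, 1 atm), between the minima at the two ends of the path. The path has a single stage.

Next we look at the frontier orbitals of the separate partners. Partner A has the HOMO of partner A at -6.0 eV at B3LYP-D3(BJ)/def2-SVP and the LUMO of partner A at -0.6 eV at B3LYP-D3(BJ)/def2-SVP. Partner B has the HOMO of partner B at -7.3 eV at B3LYP-D3(BJ)/def2-SVP and the LUMO of partner B at 1.0 eV at B3LYP-D3(BJ)/def2-SVP. The gap from the HOMO of partner A to the LUMO of partner B at B3LYP-D3(BJ)/def2-SVP, 7.1 eV, is larger than the gap from the HOMO of partner B to the LUMO of partner A at B3LYP-D3(BJ)/def2-SVP, 6.7 eV.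

Back on the board, we take the new bonds one at a time. The optimised structure has a C9-C5 distance of 2.15 Å at the transition state. The forecast of 2.20 Å for C9-C5 is 0.05 Å longer than the calculated value and counts as a hit. In the ring we find a C9-C5 distance of 1.50 Å at the product end of the path.

We move to the oxygen end of the array. Here the computed geometry has an O1-C4 distance of 2.17 Å at the transition state. The forecast of 2.35 Å for O1-C4 is 0.18 Å longer than the calculated value. The ring then has an O1-C4 distance of 1.36 Å at the product end of the path.

Distances are one measure, and we want a second one beside them. The bond orders are of Wiberg's kind, in the IAO basis and the charges are IAO charges, at B3LYP-D3(BJ)/def2-SVP. On that scale the transition state carries a bond order of 0.37 for C9-C5 at the transition state and a bond order of 0.29 for O1-C4. Along the old framework of the two partners we read a bond order of 1.40 for C9-N3, a bond order of 2.48 for C5-C4 and a bond order of 1.23 for N3-O1. Between the partners themselves we find a net charge of 0.02 e on partner A at the transition state and a net charge of -0.02 e on partner B at the transition state.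

How far have the new bonds come on the way to the ring? C9-C5 has covered 36% of the way to its product bond order at the transition state, and O1-C4 has covered 27% of the way to its product bond order. The two forming bonds have made 32% of their change in bond order on average. The blind forecast that the transition state would be central does not hold: this is an early transition state.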